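An isopropyl group on sulfur and a cyclobutyl ring on an alkyne carbon are the groups that flank the reacting atoms in `CC(C)[S:9][O:3][CH2:2][C:6]#[C:1]C1CCC1>>CC(C)[S@:9](=[O:3])[C:1](C1CCC1)=[C:6]=[CH2:2]`. As drawn, from left to right, this step is a [2,3]-sigmatropic rearrangement of a propargylic sulfenate to an allenyl sulfoxide. In the reactant, S9 carries the isopropyl group and a single bond to O3. O3 is tied to the methylene carbon C2, C2 to the alkyne carbon C6, and C6 by a triple bond to C1, which bears the cyclobutyl ring. C1-S9 forms, and C2-O3 breaks in the same step. At the saddle point the reacting atoms form a ring of five atoms. In the product, O3-S9 rises to a double bond, and S9 is drawn as a stereocentre with a defined configuration. C1 now holds S9 beside the cyclobutyl ring. C1-C6 drops from a triple to a double bond and C6-C2 rises to a double bond, which leaves C2 as the terminal methylene group of an allene unit. Geometries from B3LYP-D3(BJ)/def2-SVP; on them electronic energies in the gas phase, barriers from the reactant at its lowest located minimum. At B3LYP-D3(BJ)/def2-SVP this step's barrier is 22.6 kcal/mol, at B3LYP-D3(BJ)/def2-TZVP 17.6 kcal/mol: a move by -5.0 kcal/mol. In its class the 138 steps computed alike have a median move of -5.2 kcal/mol; between -6.1 kcal/mol and -4.3 kcal/mol fall eight of ten moves: this step lies inside that span. For a next step of this class computed alike, add the class's median to its barrier at B3LYP-D3(BJ)/def2-SVP and allow 0.9 kcal/mol either way for the barrier at B3LYP-D3(BJ)/def2-TZVP: of the steps counted, eight of ten or more bear that out. Left as it stands, this step's 22.6 kcal/mol at B3LYP-D3(BJ)/def2-SVP lies 5.0 kcal/mol from its barrier at B3LYP-D3(BJ)/def2-TZVP; once the median is added the distance is 0.2 kcal/mol (the sum: 17.4 kcal/mol): within the allowance. This step does not belong to the 138 steps counted.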